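Let us take our time over the drawing. We have a five-membered ring, `C[C:9]1=[C:5](c2ccoc2)[CH2:8][S:7](=O)(=O)[CH2:2]1`, closed through a sulfur atom, S7, that carries two oxygens. S7 is bonded to two methylene carbons, C2 and C8. Next to those sit the two carbons of the ring double bond: C9, which bears a methyl group and is joined to C2, and C5, which bears the furyl ring and is joined to C8. So neither substituent sits on a carbon that loses sulfur.

Now the change that the two ends of the reaction demand. C8-S7 breaks and C2-S7 breaks. S7 leaves with its two oxygens as sulfur dioxide. C5-C9 drops to a single bond, while C8-C5 and C9-C2 each rise to a double bond. C2 and C8 end up as the two methylene ends of the open chain. What remains is the diene `C=C(C)C(=C)c1ccoc1`.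

What should we expect from these structures alone? The forecaster reasoned that the methyl and furyl groups would stabilize the allylic character developing in the transition state. It expected a barrier somewhat below that of the bare parent sulfone. The forecaster thought the two carbon-sulfur bonds would differ. Stretching C2-S7 first should build an allyl unit with its density at C2 and C5, and that unit would carry the furyl group at a terminal position. The forecaster argued that this would stabilize the unit better than a furyl group on the central allyl carbon. So C2-S7 should lengthen ahead of C8-S7. With both bonds stretched and the diene only partly developed, the transition state should lie midway along the path. The path should run through that one saddle in a single stage.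

Before we walk the path, we fix our terms. Unless something else is named, an energy here is an electronic energy at B3LYP-D3(BJ)/def2-SVP in the gas phase, and a barrier is counted from the minimum at the reactant end of the path. The bond orders are of Wiberg's kind, in the IAO basis.

On the way up, we look at S7 and its two carbon neighbours, where at 24% of the stretch of the path in which the bonds change the electronic energy at B3LYP-D3(BJ)/def2-SVP in the gas phase is 14.0 kcal/mol above the minimum at the reactant end of the path, with C8-S7 at 1.89 Å (bond order 0.69), C2-S7 at 2.10 Å (0.57).

Now we go on to the saddle itself. Where does it sit on this stretch? The transition state lies at 54% of the stretch of the path in which the bonds change. The blind forecast that the transition state would be central holds: judged by how far the bond changes have come, the transition state is central.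

How high is it? In the calculation this saddle carries a 21.8 kcal/mol barrier in electronic energy above the minimum at the reactant end of the path at B3LYP-D3(BJ)/def2-SVP in the gas phase. Beside it stands a 36.1 kcal/mol barrier in electronic energy above the minimum at the reactant end of the path at ωB97M-V/def2-TZVP//B3LYP-D3(BJ)/def2-SVP in the gas phase. For the height, the blind forecast of 33.0 kcal/mol for the barrier in electronic energy above the minimum at the reactant end of the path at B3LYP-D3(BJ)/def2-SVP in the gas phase came out 11.2 kcal/mol too high.

And do the two carbon-sulfur bonds move together or one after the other? C2-S7 is further along than C8-S7 at the transition state. C2-S7 is half changed at 43% of the stretch of the path in which the bonds change, and C8-S7 is half changed at 59% of that stretch. As to the sequence, the blind forecast that C2-S7 would change before C8-S7 along the path has the numbers leaning in its favour: they put C2-S7 ahead, though not by enough on every measure for a firm call.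

Past the saddle, we return to S7 and its two carbon neighbours, where at 75% of the stretch of the path in which the bonds change the electronic energy at B3LYP-D3(BJ)/def2-SVP in the gas phase is 18.1 kcal/mol above the minimum at the reactant end of the path, with C8-S7 at 2.37 Å (bond order 0.24), C2-S7 at 2.71 Å (0.11).

That leaves the shape of the whole path. The blind forecast that the path would run in one stage holds: the path has a single stage.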